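Bonds to track in `c1coc([CH2:4][OH:7])n1.CC(C)[CH:9]=[O:3]>>c1coc([CH:4]=[O:7])n1.CC(C)[CH2:9][OH:3]`: H4-C9 and H7-O3 form, H4-C4 and O7-H7 break. C4-O7 rises to a double bond and C9-O3 drops to a single bond. Reading the drawing: C4 hangs on a five-membered ring holding one oxygen and one nitrogen, and it carries O7 and H4. C9 is the carbonyl carbon of the other molecule, and O3 is its oxygen. So H4 has to pass from carbon to carbon, and H7 from oxygen to oxygen.

The step drawn here, read from left to right, is an uncatalysed transfer of two hydrogens from an alcohol to a carbonyl group.

Note to self on the geometries: the saddle point and the minima on both sides were optimised at B3LYP-D3(BJ)/def2-SVP, and every other level here is a single point on those geometries. Open questions: how high is the saddle point, what is the energy balance of the step, and how far do these numbers differ from level to level?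

Bookkeeping: the setting, unless another is named: electronic energy, B3LYP-D3(BJ)/def2-SVP, the gas phase, with a barrier measured from the separated molecules.

Start at the geometry's own level, where the calculation has a 20.7 kcal/mol barrier in electronic energy above the separated molecules at B3LYP-D3(BJ)/def2-SVP in the gas phase. For the balance of the step, it has a 1.7 kcal/mol reaction energy in electronic energy between the separate, relaxed molecules of the two sides at B3LYP-D3(BJ)/def2-SVP in the gas phase.

Now PBE0-D3(BJ)/def2-SVP, which shares its basis set with the geometry's level. The saddle point comes out with a 19.0 kcal/mol barrier in electronic energy above the separated molecules at PBE0-D3(BJ)/def2-SVP//B3LYP-D3(BJ)/def2-SVP in the gas phase. The step itself comes to a 2.6 kcal/mol reaction energy in electronic energy between the separate, relaxed molecules of the two sides at PBE0-D3(BJ)/def2-SVP//B3LYP-D3(BJ)/def2-SVP in the gas phase. Shift to write down: with B3LYP-D3(BJ)/def2-SVP as the reference, PBE0-D3(BJ)/def2-SVP//B3LYP-D3(BJ)/def2-SVP gives a barrier, counted from the separated molecules, that is 1.7 kcal/mol lower, in electronic energy in the gas phase.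

Then one functional with two basis sets, beginning with M06-2X/6-31G(d). Its single points yield a 27.8 kcal/mol barrier in electronic energy above the separated molecules at M06-2X/6-31G(d)//B3LYP-D3(BJ)/def2-SVP in the gas phase, and for the step they yield a 2.7 kcal/mol reaction energy in electronic energy between the separate, relaxed molecules of the two sides at M06-2X/6-31G(d)//B3LYP-D3(BJ)/def2-SVP in the gas phase. Shift: with B3LYP-D3(BJ)/def2-SVP as the reference, M06-2X/6-31G(d)//B3LYP-D3(BJ)/def2-SVP gives a barrier, counted from the separated molecules, that is 7.1 kcal/mol higher, in electronic energy in the gas phase.

Same functional, other basis set: M06-2X/6-311+G(d,p). Here the calculation arrives at a 29.4 kcal/mol barrier in electronic energy above the separated molecules at M06-2X/6-311+G(d,p)//B3LYP-D3(BJ)/def2-SVP in the gas phase. The step stands at a 3.4 kcal/mol reaction energy in electronic energy between the separate, relaxed molecules of the two sides at M06-2X/6-311+G(d,p)//B3LYP-D3(BJ)/def2-SVP in the gas phase. Shift: with B3LYP-D3(BJ)/def2-SVP as the reference, M06-2X/6-311+G(d,p)//B3LYP-D3(BJ)/def2-SVP gives a barrier, counted from the separated molecules, that is 8.7 kcal/mol higher, in electronic energy in the gas phase.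

Last entry for these notes: the saddle point has a 28.8 kcal/mol barrier in electronic energy above the separated molecules at ωB97X-D/6-311+G(d,p)//B3LYP-D3(BJ)/def2-SVP in the gas phase. For the step, the entry is a 2.8 kcal/mol reaction energy in electronic energy between the separate, relaxed molecules of the two sides at ωB97X-D/6-311+G(d,p)//B3LYP-D3(BJ)/def2-SVP in the gas phase. Final shift: with B3LYP-D3(BJ)/def2-SVP as the reference, ωB97X-D/6-311+G(d,p)//B3LYP-D3(BJ)/def2-SVP gives a barrier, counted from the separated molecules, that is 8.1 kcal/mol higher, in electronic energy in the gas phase.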